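The groups around the reacting atoms can be read straight off the drawing: `COC(=O)C[C@H:8](C)[C:1](=O)[CH:2]=[N+:5]=[N-:6]>>COC(=O)C[C@H:8](C)[CH:2]=[C:1]=O.[N:5]#[N:6]`. The step drawn here, read from left to right, is a Wolff rearrangement. The reactant is one open chain with two carbonyl groups, and the bond changes touch only one of them. The methyl ester at one end stays as it is, and a methylene group links its carbonyl carbon to C8. C8 is a branching carbon and a stereocentre: it bears one hydrogen, one methyl group, that methylene group and C1. C1 is a ketone carbon, double-bonded to its oxygen and single-bonded to C8 and C2. C2 bears one hydrogen and the diazo group. It is double-bonded to N5, and N5 is double-bonded to N6, with a formal plus charge on N5 and a formal minus charge on N6. The reacting atoms thus stand in a row: C8, C1, C2, N5, N6.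

Two bonds break and one forms. C2-N5 breaks, and N5 and N6 end up as a molecule of nitrogen, with N5-N6 drawn as a triple bond and both formal charges gone. C8-C1 breaks, and the new bond C8-C2 forms, so C8 changes its carbon partner within the pair C1 and C2. C1-C2 rises to a double bond. The organic product is a ketene: C2 now bears C8 and its hydrogen, and C1 bears double bonds to C2 and to oxygen. C8 carries the same stereo mark on both sides of the drawing, with C2 in the place of C1.

Both barriers count from the reactant at its lowest located minimum, at B3LYP-D3(BJ)/def2-SVP in the gas phase, with geometries and harmonic frequencies of that level; in this class one molecule passes through the saddle point. Zero-point energy is what a molecule's vibrations keep at absolute zero; a barrier takes in its change from starting point to saddle point. 44.5 kcal/mol in electronic energy, 41.4 kcal/mol with zero-point energy: a correction of -3.1 kcal/mol. 104 reactions counted for the class: a median correction of -3.6 kcal/mol, four in five between -3.9 kcal/mol and -3.3 kcal/mol. For a further reaction of the class: its electronic barrier less 3.6 kcal/mol, margin 0.3 kcal/mol: enough in at least four of five counted reactions. Here: 44.5 kcal/mol less 3.6 kcal/mol leaves 40.9 kcal/mol, against 41.4 kcal/mol computed: 0.5 kcal/mol apart, outside the margin. This step's electronic barrier is better taken from ωB97M-V/def2-TZVP, which on the same geometries gives 36.3 kcal/mol.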